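Which bonds have to be made and broken in `COC(=O)C[C:7](=[CH2:2])[C:9](C(=O)OC)=[N+:5]=[N-:4]>>COC(=O)C[C:7]1=[C:9](C(=O)OC)[N:5]=[N:4][CH2:2]1`? As drawn, from left to right, this step is a 1,5-electrocyclisation of a vinyldiazo compound to a 3H-pyrazole.

Start with the one new connection: C2-N4 forms. C2 is the methylene end of the vinyl part of the reactant, and N4 is the end nitrogen of the diazo group, so the two ends of one open chain close on each other. Is any bond broken outright? No: every neighbour an atom has on the left of the arrow, it still has on the right. What you see instead is a shift among the carbons. C2-C7 drops to a single bond, and C7-C9 rises to a double bond; next along the chain, C9-N5 drops to a single bond.

Now look at the nitrogens. N5 and N4 are drawn doubly bonded to each other on both sides of the arrow. What changes in the drawing is their formal charge: in the reactant N5 carries a positive charge and N4 a negative one, and in the product both are neutral. N5 keeps its two neighbours, C9 and N4.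

What does the product look like? It has a five-membered ring. Walk around it and you pass C2, C7, C9, N5 and N4, then return to C2 through the new bond. Two double bonds stand in that ring, one between the carbons C7 and C9, one between the nitrogens N5 and N4. C2 is the one ring atom with no double bond, a methylene group between N4 and C7.

What does each reacting atom bear? Go through them in turn. C2 bears two hydrogens and no other group. N4 bears no substituent at all. C9 bears an ester group directly, a methyl ester, and it sits next to N5. C7 bears a side chain: a methylene group that carries a second methyl ester. This second ester group stands one carbon away from C7, whereas the ester group on C9 is bonded straight to the reacting atom. Both groups stay where they are in the product, on the two neighbouring ring carbons joined by the new double bond.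

At B3LYP-D3(BJ)/def2-SVP in the gas phase: electronic energies, counted from the minimum at the reactant end of the path; a bond's progress is the share made of its change in Wiberg bond order between the path's two ends. This step's barrier is 27.4 kcal/mol and its reaction energy -2.4 kcal/mol. At the saddle point C2-N4 measures 2.15 Å (bond order 0.46). The forming bond has come 42% of its way at the saddle point; the 58 steps of its class computed alike show a median of 41%, eight of ten between 38% and 43%: this step lies at the upper edge of that span. Of these steps the half with a reaction energy of -2.4 kcal/mol or under has its saddle points at a median of 40%, the other half at 42%: in this class the bonds have come less far at the saddle points of the steps with the lower reaction energies; this step is of the half with the lower reaction energies. Three classes, computed alike and ordered by their median reaction energies, each with that median and, behind it, the median of how far the bonds have come at its saddle points: a 1,3-dipolar cycloaddition of a nitrile ylide to an alkyne, 46 steps: -91.5 kcal/mol, 16%; a four-electron ring opening of a 2H-oxete, 209 steps: -27.6 kcal/mol, 48%; this step's class, 58 steps: -2.4 kcal/mol, 41%. At the more reliable ωB97M-V/def2-TZVP the median reaction energy for this step's class would be about -9 kcal/mol in place of -2.4 kcal/mol.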